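Read from the structures, the reaction `[H]/N=[CH:4]\[C@@H:6](C)[C@@H:1](N)[NH:2]C>>C/[CH:6]=[CH:1]\N.[H]/N=[CH:4]\[NH:2]C` has one open-chain molecule on the left, with nitrogen groups at both ends of a three-carbon stretch and a methyl group on the middle carbon, and two molecules on the right. Sorted by what happens to the bonds, this step stands with steps that start from one molecule, from two public data sets, recomputed at one level, in which likewise a carbon-nitrogen bond forms, a carbon-carbon bond breaks, a carbon-nitrogen bond breaks and a carbon-carbon single bond becomes a double bond. The sorting looks at the changing bonds and at which of them share an atom, at nothing beyond in the molecule; the members hold up to 10 non-hydrogen atoms. C4 is the carbon of an imine: it bears one hydrogen and a double bond to an unsubstituted imine nitrogen, and its single bond leads to C6. C6 is a stereocentre with one hydrogen and a methyl group, and it links C4 to C1. C1, also a stereocentre, bears one hydrogen, a primary amino group and N2, two nitrogens on one carbon. N2 is a secondary amine nitrogen with one hydrogen and a methyl group. In the step N2-C4 forms, C6-C4 breaks, C1-N2 breaks and C1-C6 rises to a double bond. At the saddle point the reacting atoms N2, C4, C6 and C1 form a ring of four atoms. One product is an enamine: the new double bond C1-C6 carries the methyl group on C6 and the amino group on C1. The other is a formamidine: C4 now bears two nitrogens, the imine nitrogen and N2 with its methyl group. The two barriers told here count from the minimum at the reactant end of the path; in this class one molecule passes through the saddle point; all at B3LYP-D3(BJ)/def2-SVP, geometries and harmonic frequencies too, as an ideal gas at 298.15 K and 1 atm. From electronic to Gibbs free energy a barrier adds three changes: zero-point energy, thermal enthalpy, and entropy times minus the temperature. This step has an electronic barrier of 57.7 kcal/mol; in free energy it stands at 55.4 kcal/mol: a correction of -2.3 kcal/mol. In the 387 steps counted for this class the median correction is -1.9 kcal/mol, four in five from -3.4 kcal/mol to -0.8 kcal/mol; this step's correction lies inside that range. For a further step of the class: its electronic barrier less 1.9 kcal/mol, margin 1.5 kcal/mol: enough in at least four of five counted steps. On this step the rule predicts 55.8 kcal/mol, the calculation finds 55.4 kcal/mol, 0.4 kcal/mol away, inside the margin.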